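Look with me at this step on the board: `C[S@:2](=[O:1])[CH2:4][CH2:8]c1cccc(Cl)c1>>C[S:2][OH:1].Clc1cccc([CH:8]=[CH2:4])c1`.

The forecaster thought straight away that O1 would pull H8 off C8, and that C4-S2 would stretch and break in the same motion. The step drawn here, read from left to right, is a sulfoxide syn elimination.

What can you read off the drawing yourself? S2 carries a methyl group and O1, and it is bonded to C4. C4 is bonded to C8, and C8 carries H8 and a meta-chlorophenyl ring. Which bonds must change? H8-O1 forms, H8-C8 and C4-S2 break, S2-O1 drops to a single bond, and C8-C4 rises to a double bond. Two molecules come out of the step: `C[S:2][OH:1]`, which holds S2, O1 and H8, and `[CH2:4]=[CH:8]c1cccc(Cl)c1`, which holds the new double bond between C4 and C8.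

How high should the barrier be? The forecaster reasoned that the ring on C8 would conjugate with the developing C8-C4 double bond, and that this would lower the barrier relative to a simple alkyl case. It reasoned that the benzylic H8 would be more acidic and easier to pass to O1. It thought that the meta chlorine would add a slight further help to that transfer. The forecaster argued that two bonds partly breaking at once would still make the climb a real one. It expected a barrier somewhat below that of a plain dialkyl sulfoxide.

And the look of the saddle point? The forecaster pictured H8-O1 as partly formed and C4-S2 as stretched. It concluded that this balance of partly broken and partly formed bonds would place the transition state near the middle of the path.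

Now turn to the calculation. Is the structure a true saddle point? The optimised geometry has a single imaginary frequency of 1247i cm-1. What moves in that mode? H8-O1 makes up 50% of the stretching of the three forming and breaking bonds in the imaginary mode, and H8-C8 makes up 50% of the stretching of the three forming and breaking bonds in the imaginary mode. For the third bond, C4-S2 makes up 0% of the stretching of the three forming and breaking bonds in the imaginary mode.

How high is the climb, then? Unless something else is named, an energy here is an electronic energy at ωB97M-V/def2-TZVP on geometries from B3LYP-D3(BJ)/def2-SVP in the gas phase, and a barrier is counted from the minimum at the reactant end of the path. For this step the calculation gives a barrier of 32.4 kcal/mol in electronic energy above the minimum at the reactant end of the path at ωB97M-V/def2-TZVP//B3LYP-D3(BJ)/def2-SVP in the gas phase. The blind forecast of 26.0 kcal/mol for the barrier in electronic energy above the minimum at the reactant end of the path at ωB97M-V/def2-TZVP//B3LYP-D3(BJ)/def2-SVP in the gas phase came out 6.4 kcal/mol too low. Next comes a reaction energy of 10.7 kcal/mol in electronic energy between the minima at the two ends of the path at ωB97M-V/def2-TZVP//B3LYP-D3(BJ)/def2-SVP in the gas phase.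

Now take the geometry, beginning with the hydrogen. You start from H8-C8 at 1.10 Å at the reactant end of the path. The saddle point has H8-C8 at 1.36 Å at the transition state, next to H8-O1 at 1.26 Å. The forecast of 1.30 Å for H8-O1 came out 0.04 Å too long, which counts as a hit. On the sulfur side, the structure begins with C4-S2 at 1.86 Å at the reactant end of the path and reaches C4-S2 at 2.32 Å at the transition state. The forecast of 2.30 Å for C4-S2 came out 0.02 Å too short, which counts as a hit.

How far have the bonds come? By bond order is meant the Wiberg bond order in the IAO basis, by charge the IAO charge, at B3LYP-D3(BJ)/def2-SVP. On sulfur you have 1.03 e on S2 at the reactant end of the path, and then 0.68 e on S2 at the transition state. On oxygen you have -0.88 e on O1 at the reactant end of the path, and then -0.69 e on O1 at the transition state. The saddle point carries an H8-O1 bond order of 0.43, an H8-C8 bond order of 0.44 and a C4-S2 bond order of 0.48, and the carbon skeleton shows a C8-C4 bond order of 1.32. The bond order of H8-C8 at the transition state, 0.44, and that of C4-S2, 0.48, are about the same. What about the hydrogen's two bonds? Along the path H8-C8 and H8-O1 change together, and H8-C8 and H8-O1 are about equally far along at the transition state. In numbers, H8-O1 has covered 51% of the way to its product bond order at the transition state, and H8-C8 has covered 53% of the way to its product bond order. For the sulfur side, C4-S2 has covered 44% of the way to its product bond order. The three forming and breaking bonds have made 49% of their change in bond order on average. The blind forecast that the transition state would be central holds: the saddle point is central.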